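The forecaster reasoned from this drawing: `S(c1ccc(cc1)-c1c(c(n(n1)C[CH:2]=[CH2:5])C(F)(F)F)-c1ccc(F)cc1)(=O)(C)=O.[O-:7][N+:1]#[C:4]c1ccc(F)cc1>>Fc1ccc(cc1)-c1c(C(F)(F)F)n(C[C@@H:2]2[O:7][N:1]=[C:4](c3ccc(F)cc3)[CH2:5]2)nc1-c1ccc(cc1)S(=O)(C)=O`. Read left to right, the step is a cycloaddition of a nitrile oxide to a terminal alkene. The forecaster's first thought was that both new bonds would form in one step, at unequal pace. In the reactants, C5 is the terminal carbon of the alkene and C2 is its other carbon, while C4, N1 and O7 make up the nitrile oxide. In the product, C5-C4 and C2-O7 are new bonds that close a ring.

How long should the two contacts be at the saddle point? The forecaster pictured that structure as early and asynchronous. It reasoned that a strongly exothermic step should need little bond formation at the saddle point. The forecaster argued that C5-C4 should be the shorter contact because the nitrile oxide must bend at carbon. It also expected strong carbon-carbon overlap at the alkene terminus. C2-O7 was thought to be the longer contact, and the substituent on C2 should stretch it a little further.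

How high should the barrier be? The forecaster reasoned that the methylene spacer would isolate the alkene from the pyrazole. It judged that the ring should act only through mild inductive withdrawal, with a small effect on the barrier. The forecaster thought the para fluorine would be nearly neutral. It judged parent nitrile oxide additions to simple alkenes to be the right reference. The forecaster argued that the large substrate could add dispersion contact with the fluorophenyl ring, and that this should bring the barrier down.

Now the calculation, and the energies come first. OrbMol v2 (a neural network potential) gave structures and energies. The potential imitates ωB97M-V/def2-TZVPD. A small network taught on similar steps at the potential's target DFT level corrected both geometries and energies. Gas-phase electronic energy is meant, measured from the separate molecules. The step as a whole carries a -54.3 kcal/mol reaction energy, between the separate, relaxed molecules of both sides. The climb to the saddle point comes out as a barrier of 6.1 kcal/mol. The blind forecast of 11.0 kcal/mol for the barrier proved 4.9 kcal/mol too high. A single starting conformer lies behind the barrier.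

How far have the bonds changed at the saddle point? GFN2-xTB gave charges and Wiberg bond orders. The two new bonds carry a bond order of 0.28 for C5-C4 in the transition structure and a bond order of 0.20 for C2-O7. The bonds present in the reactants stand at a bond order of 1.68 for C5-C2, a bond order of 2.05 for C4-N1 and a bond order of 1.39 for N1-O7.

Which way has charge gone between the two molecules? The substrate has given up electron density at the saddle point, and the fluorophenyl nitrile oxide has taken up electron density at the saddle point.

What lengths do the two new bonds have? The finished ring has C5-C4 at 1.51 Å in the path's last minimum and C2-O7 measuring 1.44 Å at the product end. The optimised saddle point has a C5-C4 distance of 2.15 Å. The forecast of 2.23 Å for C5-C4 ended up 0.08 Å too long. The carbon-oxygen contact in that structure comes out with C2-O7 measuring 2.27 Å at the transition state. The guess of 2.42 Å for C2-O7 lay 0.15 Å too long.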